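Two bonds have to be made in `c1csc(/[CH:4]=[CH:2]/[CH:9]=[CH2:1])c1.COC(=O)C[CH:8]=[O:6]>>COC(=O)C[C@H:8]1[CH2:1][CH:9]=[CH:2][C@H:4](c2cccs2)[O:6]1`: C1-C8 and C4-O6. C1 is the methylene end of the diene chain in `[CH2:1]=[CH:9]/[CH:2]=[CH:4]/c1cccs1`. C4 is the opposite end of that chain, the carbon that carries the thiophene ring. C8 and O6 are the carbon and the oxygen of the aldehyde group in `COC(=O)C[CH:8]=[O:6]`. A methylene links C8 to the ester group. Now the bonds already there. C8-O6 drops to a single bond. C1-C9 drops to a single bond. C2-C4 drops to a single bond. C9-C2 rises to a double bond. I walk round the new ring in the product: C8, C1, C9, C2, C4, O6. That makes six ring atoms, one of them oxygen.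

The step drawn here, read from left to right, is a hetero-Diels-Alder reaction of a diene with a heterodienophile.

In the calculation the transition state is exo, and the reacting atoms form a ring of six atoms.

Now I want one number. How high is the barrier? I see at once that this question needs sharpening. There is one saddle point, yet there are several ways to count its height. Which kind of energy do I take? What happens to the figure at each new term? I fix my convention now: unless the sentence names something else, read every energy as electronic energy at ωB97M-V/def2-TZVP on geometries from B3LYP-D3(BJ)/def2-SVP in the gas phase and every barrier as measured from the separated molecules.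

I start from the bare electronic energy. The saddle point stands at a barrier of 20.7 kcal/mol at ωB97M-V/def2-TZVP//B3LYP-D3(BJ)/def2-SVP in the gas phase, in electronic energy, above the separated molecules. That is my base. Next I bring in the zero-point term. It takes me to a barrier of 23.1 kcal/mol at ωB97M-V/def2-TZVP//B3LYP-D3(BJ)/def2-SVP in the gas phase, in electronic energy with zero-point energy, above the separated molecules. I commit to that and move on.

Enthalpy is the next rung. Here I write down a barrier of 22.1 kcal/mol at ωB97M-V/def2-TZVP//B3LYP-D3(BJ)/def2-SVP in the gas phase, in enthalpy, above the separated molecules.

Free energy comes after that. The harmonic treatment gives a barrier of 37.3 kcal/mol at ωB97M-V/def2-TZVP//B3LYP-D3(BJ)/def2-SVP in the gas phase, in free energy (harmonic, 1 atm), above the separated molecules. I want this move as a shift too. At B3LYP-D3(BJ)/def2-SVP in the gas phase, free energy (harmonic, 1 atm) in place of electronic energy raises the barrier, counted from the separated molecules, by 16.6 kcal/mol.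

Now the low modes. Treated after Grimme, they give a barrier of 38.2 kcal/mol at ωB97M-V/def2-TZVP//B3LYP-D3(BJ)/def2-SVP in the gas phase, in free energy (low modes after Grimme, 1 atm), above the separated molecules.

One choice remains, the standard state. The standard state of a free energy says at what pressure or concentration each species is counted: a gas at a fixed pressure, a dissolved species at a fixed concentration. I move the harmonic figure to the concentration reference and reach a barrier of 35.4 kcal/mol at ωB97M-V/def2-TZVP//B3LYP-D3(BJ)/def2-SVP in the gas phase, in free energy (harmonic, 1 M), above the separated molecules. The treatment after Grimme, on that same reference, ends at a barrier of 36.3 kcal/mol at ωB97M-V/def2-TZVP//B3LYP-D3(BJ)/def2-SVP in the gas phase, in free energy (low modes after Grimme, 1 M), above the separated molecules.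

Where does the step lead? It leads to the ring `COC(=O)C[C@H]1CC=C[C@H](c2cccs2)O1`.

The path shows a reaction energy of -11.7 kcal/mol at B3LYP-D3(BJ)/def2-SVP in the gas phase, in electronic energy, between the minima at the two ends of the path.

The step has a reaction energy of -16.9 kcal/mol at ωB97M-V/def2-TZVP//B3LYP-D3(BJ)/def2-SVP in the gas phase, in electronic energy, between the minima at the two ends of the path.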